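`C/[CH:5]=[N+:9](/C)[O-:1].O=C/[CH:3]=[CH:7]/C(F)(F)F>>C[C@@H:5]1[N:9](C)[O:1][C@@H:7](C(F)(F)F)[C@@H:3]1C=O`

`C=C/[CH:5]=[N+:9](/C)[O-:1].O=C/[CH:3]=[CH:7]/C(F)(F)F>>C=C[C@H:5]1[N:9](C)[O:1][C@H:7](C(F)(F)F)[C@H:3]1C=O`

Each of the two reactions drawn here, read from left to right, is a 1,3-dipolar cycloaddition of a nitrone to an alkene.

The alkene is the same molecule in the methyl member and in the vinyl member: a formyl group sits on C3 and a trifluoromethyl group on C7, at the two ends of the double bond C3-C7. The nitrone in each member has the same core. C5 is double-bonded to N9, and N9 carries a methyl group, a formal positive charge and O1, which carries a formal negative charge. In each reaction two bonds form in the same step, C5-C3 and O1-C7. C5-N9 drops to a single bond and C3-C7 drops to a single bond, while N9-O1 is drawn as a single bond on both sides. The one group that is changed stands on C5, an atom of the new bond C5-C3: a methyl group in the methyl member, a vinyl group in the vinyl member. The double bond of that vinyl group is drawn unchanged in the product. Each product is a neutral ring of five atoms, running C5, C3, C7, O1, N9, with the formal charges gone. The substituents on C3, C7 and N9 remain on this ring, and the group on C5 remains there too.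

Both kinds of energy are computed on one set of geometries, optimised at B3LYP-D3(BJ)/def2-SVP, with the harmonic frequencies from there; the zero of both barriers is the separated molecules; gaps of 1.0 kcal/mol or less are left uncalled; the barriers are given at B3LYP-D3(BJ)/def2-SVP, in the gas phase, all of them; to get the zero-point-corrected energy, the harmonic vibrations' zero-point energy is added to the electronic energy.

In electronic energy one finds a barrier of 2.3 kcal/mol for the methyl member and of 4.0 kcal/mol for the vinyl member: the methyl member has the lower barrier, by 1.7 kcal/mol.

In the zero-point-corrected energy the calculation gives 4.1 kcal/mol for the methyl member and 5.2 kcal/mol for the vinyl member; between the two lies a gap of 1.1 kcal/mol, the methyl member being the lower.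

The methyl member's barrier moves by +1.8 kcal/mol from electronic energy to the zero-point-corrected energy, the vinyl member's by +1.2 kcal/mol; taken as the vinyl member's barrier less the methyl member's, the gap is +1.7 kcal/mol in electronic energy and +1.1 kcal/mol in the zero-point-corrected energy, a move of 0.6 kcal/mol.

Over 211 counted pairs, made of 286 reactions of this class, a gap moves by 0.2 kcal/mol in the median where a barrier moves by 1.6 kcal/mol (sizes alone), and by 0.5 kcal/mol or less in eight pairs of ten; 136 of the pairs have a gap that is called in electronic energy: in the zero-point-corrected energy the order is kept in 127 of these, turned round in none and too close to call in 9; the count takes in this pair too.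

With a further pair of the class in view, take the gap in electronic energy as the estimate of the gap in the zero-point-corrected energy, usually to within 0.5 kcal/mol; against a gap's 0.2 kcal/mol, a barrier's own median move is 1.6 kcal/mol: twice as much or more; none of these numbers says how accurate the harmonic treatment is.

The gap of this pair moves by 0.6 kcal/mol, which lies beyond the 0.5 kcal/mol that covers eight cases of ten; the order of the two holds, with the methyl member the lower in electronic energy as in the zero-point-corrected energy.

How often such an estimate holds was counted on some computed cases of the class; for further cases it may hold less often.

Each member's transition state is the exo one; the endo paths are not compared here.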